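`C[c:8]1[n:4][n:3](-c2c(F)c(F)c(F)c(F)c2F)[c:6](=O)[o:7]1>>C[C:8]#[N+:4][N-:3]c1c(F)c(F)c(F)c(F)c1F.O=[C:6]=[O:7]`

`COC(=O)C[n:3]1[n:4][c:8](C)[o:7][c:6]1=O>>COC(=O)C[N-:3][N+:4]#[C:8]C.O=[C:6]=[O:7]`

As drawn, from left to right, either reaction is a loss of carbon dioxide from a 1,3,4-oxadiazol-2(3H)-one to a nitrile imine.

Both reactions start from the same five-membered ring, whose atoms run from N3 to N4, C8, O7 and C6 and back to N3. N4 and C8 are joined by a double bond, C8 carries a methyl group, and C6 is a carbonyl carbon bonded to both O7 and N3. The same two ring bonds break in each reaction, C8-O7 and N3-C6, and no new bond forms between atoms that were apart. C6-O7 rises to a double bond, and C6 departs with O7 and its carbonyl oxygen as carbon dioxide, the product common to both members. The other product keeps the chain of C8, N4 and N3: C8-N4 is drawn as a triple bond, N4 bears a positive formal charge, N3 bears a negative one, and the methyl group stays on C8. The one group that is changed stands directly on N3, an atom of the breaking N3-C6 bond, and it remains there in the product. In the pentafluorophenyl member it is a six-membered carbon ring, joined to N3 through one ring carbon, with a fluorine on each of the other five. In the (methoxycarbonyl)methyl member it is a methylene carbon on N3 that carries a methyl ester group.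

Both levels use one set of geometries, optimised at B3LYP-D3(BJ)/def2-SVP; either member's barrier starts from the reactant at its lowest located minimum; at 1.0 kcal/mol or less a gap counts as too close to call; the kind of energy and the medium stay the same throughout: electronic energy, in the gas phase. At B3LYP-D3(BJ)/def2-SVP one finds a barrier of 50.9 kcal/mol for the pentafluorophenyl member and of 53.3 kcal/mol for the (methoxycarbonyl)methyl member; the gap is 2.4 kcal/mol, and the lower barrier is the pentafluorophenyl member's. For the pentafluorophenyl member the barrier at ωB97M-V/def2-TZVP is 56.4 kcal/mol, for the (methoxycarbonyl)methyl member it is 57.8 kcal/mol; the pentafluorophenyl member's is the lower by 1.4 kcal/mol. Between B3LYP-D3(BJ)/def2-SVP and ωB97M-V/def2-TZVP the two barriers move by +5.5 kcal/mol (the pentafluorophenyl member) and +4.5 kcal/mol (the (methoxycarbonyl)methyl member); the gap, the (methoxycarbonyl)methyl member's barrier less the pentafluorophenyl member's, goes from +2.4 kcal/mol to +1.4 kcal/mol: a move of 1.0 kcal/mol. For the 86 pairs counted in this class, which 41 reactions make up, the sizes of the moves have these medians: 5.6 kcal/mol for a barrier, 0.1 kcal/mol for a gap; for eight of ten gaps the move is 0.8 kcal/mol or less; of the 29 pairs whose gap is called at B3LYP-D3(BJ)/def2-SVP, the order at ωB97M-V/def2-TZVP is the same in 28, the reverse in none and too close to call in 1; the count takes in this pair too. Should a further pair of this class come up, the gap at ωB97M-V/def2-TZVP is usually found within 0.8 kcal/mol of the gap at B3LYP-D3(BJ)/def2-SVP; a barrier by itself moves by 5.6 kcal/mol in the median, at least twice as far as a gap (0.1 kcal/mol); the 0.8 kcal/mol comes from the spread of the gaps' moves and says nothing of the error of either level. The gap of this pair moves by 1.0 kcal/mol, which lies beyond the 0.8 kcal/mol that covers eight cases of ten; the pair's order holds: the pentafluorophenyl member has the lower barrier at B3LYP-D3(BJ)/def2-SVP and at ωB97M-V/def2-TZVP.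

How often such an estimate holds was counted on some computed cases of the class; for further cases it may hold less often.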